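Everything starts from the drawn step, `CC(=O)/[CH:8]=[N+:3](\C)[CH2-:5].C/[CH:1]=[CH:4]/[N+](=O)[O-]>>CC(=O)[C@H:8]1[N:3](C)[CH2:5][C@@H:1](C)[C@@H:4]1[N+](=O)[O-]`. The forecaster thought of the molecule with N3 as the nucleophile and of the nitro compound as the electrophile. The step drawn here, read from left to right, is a 1,3-dipolar cycloaddition of an azomethine ylide to an alkene. Partner A is `[CH2-:5]/[N+:3](C)=[CH:8]/C(C)=O`, which bears N3, C5 and C8, and partner B is `C/[CH:1]=[CH:4]/[N+](=O)[O-]`, which bears C1 and C4.

In partner A the nitrogen N3 carries a methyl group and a formal positive charge. C8 carries an acetyl group, while C5 is a bare methylene end with a formal negative charge. In partner B the alkene carbon C1 carries a methyl group and the alkene carbon C4 carries the nitro group. Two bonds form, C8-C4 and C5-C1. C4-C1 and C8-N3 each drop to a single bond. The product holds a five-membered ring with one nitrogen in it.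

The forecaster reasoned that the nucleophilic character of partner A would be concentrated on C5, the terminus away from the acetyl group. It reasoned that the electrophilic site of partner B would be C1, the carbon beta to the nitro group. The forecaster concluded that C5-C1 should lead and should be the shorter bond at the transition state. C8-C4 would join the two stabilized termini, and the forecaster expected it to lag and stay longer. One bond should then be well advanced and the other barely begun, so the transition state should sit early on the path to the product. The forecaster expected the acetyl group on the dipole and the nitro group on the alkene to help through polarity. Bringing two molecules together should add an entropic cost on top of that. The forecaster judged the free energy barrier by weighing these two effects.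

The calculation now takes over. Energies are given in free energy (harmonic, 1 M) at B3LYP-D3(BJ)/def2-TZVP//B3LYP-D3(BJ)/def2-SVP in the gas phase and a barrier is counted from the separated molecules, unless something else is named. The saddle point located is the exo one, with the acetyl carbonyl group s-cis to the C8-N3 double bond. The path has a single stage.

The opening question is the height of the pass between the separated molecules and the ring. The step has an 8.8 kcal/mol barrier in free energy (harmonic, 1 M) above the separated molecules at B3LYP-D3(BJ)/def2-TZVP//B3LYP-D3(BJ)/def2-SVP in the gas phase. The blind forecast of 22.0 kcal/mol for the barrier in free energy (harmonic, 1 M) above the separated molecules at B3LYP-D3(BJ)/def2-TZVP//B3LYP-D3(BJ)/def2-SVP in the gas phase proved 13.2 kcal/mol too high.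

The next question is what each partner pays to reach the geometry of the saddle point. The electronic distortion energy of partner A at B3LYP-D3(BJ)/def2-SVP in the gas phase, 5.1 kcal/mol, and that of partner B, 5.5 kcal/mol, are about the same. Once distorted, the two partners attract each other, with an electronic interaction energy of -19.9 kcal/mol between the two distorted partners at the transition state at B3LYP-D3(BJ)/def2-SVP in the gas phase. Beyond the saddle point the ring closes, and the step as a whole comes with a -28.8 kcal/mol reaction energy in free energy (harmonic, 1 M) between the separate, relaxed molecules of the two sides at B3LYP-D3(BJ)/def2-TZVP//B3LYP-D3(BJ)/def2-SVP in the gas phase.

Attention then turns to the two new bonds at the saddle point itself. The structure there shows a C8-C4 distance of 2.69 Å at the transition state. The forecast of 2.85 Å for C8-C4 proved 0.16 Å too long. Its partner bond has a C5-C1 distance of 2.31 Å. The forecast of 2.20 Å for C5-C1 proved 0.11 Å too short, which counts as a hit. For comparison, the ring itself has a C8-C4 distance of 1.53 Å at the product end of the path and a C5-C1 distance of 1.56 Å.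

By bond order is meant the Wiberg bond order in the IAO basis, by charge the IAO charge, at B3LYP-D3(BJ)/def2-SVP. On that measure the saddle point has C8-C4 with a bond order of 0.13 at the transition state and C5-C1 with a bond order of 0.29. The old bonds at the same point carry C4-C1 with a bond order of 1.56 and C5-N3 with a bond order of 1.37. Charge is the next item. Partner A has given up 0.20 e of charge at the transition state, and partner B has taken up 0.20 e of charge at the transition state. Along the path C5-C1 changes before C8-C4. The pair of new bonds has a synchronicity of 0.58 at the transition state.

The remaining question is where on the path the saddle point lies. C8-C4 has covered 10% of the way to its product bond order at the transition state, and C5-C1 has covered 25% of the way to its product bond order. The two forming bonds have made 18% of their change in bond order on average. The blind forecast that the transition state would be early holds: the saddle point is early. For steps of this kind the more reliable ωB97M-V/def2-TZVP puts the reaction energy about 14 kcal/mol lower than B3LYP-D3(BJ)/def2-TZVP does, which would make it about -43 kcal/mol in free energy for this step.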